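`[CH:5]#[N+:6][NH-:1].c1coc([C:9]#[CH:2])c1>>c1coc(-[c:9]2[nH:1][n:6][cH:5][cH:2]2)c1`

`[CH:5]#[N+:6][NH-:1].Fc1c(F)c(F)c([C:9]#[CH:2])c(F)c1F>>Fc1c(F)c(F)c(-[c:9]2[nH:1][n:6][cH:5][cH:2]2)c(F)c1F`

The two reactions drawn here belong to one class: read from left to right, each is a 1,3-dipolar cycloaddition of a nitrile imine to an alkyne.

Same in both, the 2-furyl member and the pentafluorophenyl member: the nitrile imine `[CH:5]#[N+:6][NH-:1]`. It is a chain of three heavy atoms. C5 carries one hydrogen and is triple-bonded to N6, N6 has the formal plus charge, and N1 has the formal minus charge and one hydrogen. The partner is a terminal alkyne in both: C2 carries a hydrogen and is triple-bonded to C9, and C9 carries the substituent.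

Two bonds form in each reaction, C5-C2 and N1-C9. As drawn, no bond breaks. Note the pairing: N1 goes to C9, the substituted alkyne carbon, and C5 goes to C2, the carbon with the hydrogen. C5-N6 and C2-C9 are drawn as triple bonds in the reactants and as ring bonds in the product.

The one thing changed is the group on C9. In the 2-furyl member it is a furan ring, attached through the carbon next to the ring oxygen. In the pentafluorophenyl member it is a benzene ring with a fluorine on each of its five remaining carbons. Either way the group sits directly on a reacting atom. C9 is one end of the new N1-C9 bond.

Both products are pyrazoles. Going round the five-membered ring: C9, N1, N6, C5, C2. N1, C5 and C2 each keep their hydrogen, and C9 keeps the group.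

No structure is optimised anew for the other kind of energy: geometries and harmonic frequencies are those of B3LYP-D3(BJ)/def2-SVP; the zero of both barriers is the separated molecules; two barriers that lie 1.0 kcal/mol or less apart count as too close to call; the barriers are given at B3LYP-D3(BJ)/def2-SVP, in the gas phase, all of them; the zero-point-corrected energy is the electronic energy plus the zero-point energy of the harmonic vibrations.

For the 2-furyl member the barrier in electronic energy is 4.7 kcal/mol, for the pentafluorophenyl member it is 3.7 kcal/mol; with 1.0 kcal/mol between the two, the barriers are too close to call.

In the zero-point-corrected energy one finds a barrier of 5.7 kcal/mol for the 2-furyl member and of 4.6 kcal/mol for the pentafluorophenyl member; between the two lies a gap of 1.1 kcal/mol, the pentafluorophenyl member being the lower.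

Going from electronic energy to the zero-point-corrected energy, the barrier of the 2-furyl member moves by +1.0 kcal/mol, that of the pentafluorophenyl member by +0.9 kcal/mol; the pentafluorophenyl member's barrier less the 2-furyl member's makes a gap of -1.0 kcal/mol before the change and of -1.1 kcal/mol after, a move of 0.1 kcal/mol.

Across 83 counted pairs of 97 reactions in this class, a barrier's move has a median size of 0.8 kcal/mol, a gap's move one of 0.1 kcal/mol, and eight of ten gaps move by no more than 0.2 kcal/mol; taken over the 36 pairs whose gap is called in electronic energy: the same order in the zero-point-corrected energy in 36, the other order in none, too close to call in none; this pair is among those counted.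

Should a further pair of this class come up, what the gap is in electronic energy serves as the estimate in the zero-point-corrected energy, and eight of ten stay within 0.2 kcal/mol of that; the barriers themselves move at least twice as far: 0.8 kcal/mol in the median against 0.1 kcal/mol; these numbers leave aside how near the harmonic treatment comes to the truth.

This pair's gap moves by 0.1 kcal/mol, within the allowance of 0.2 kcal/mol; too close to call in electronic energy, the pair's order is called in the zero-point-corrected energy: the pentafluorophenyl member has the lower barrier.

How often such an estimate holds was counted on some computed cases of the class; for further cases it may hold less often.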